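`N#Cc1ccc(/[CH:3]=[CH:1]/[CH2:7][B:8](Cl)Cl)cc1>>N#Cc1ccc([C@H:3]([CH:1]=[CH2:7])[B:8](Cl)Cl)cc1`

`N#CC/[CH:3]=[CH:1]/[CH2:7][B:8](Cl)Cl>>N#CC[C@H:3]([CH:1]=[CH2:7])[B:8](Cl)Cl`

The pair shown is made of two reactions of a single class: each time, from left to right as drawn, a 1,3-borotropic shift of an allylboron compound.

The 4-cyanophenyl member and the cyanomethyl member share one reacting unit: the carbon chain C3, C1, C7 and the boron atom B8, which bears two chlorine atoms. On the left-hand side of each reaction stands an allylboron compound: B8 is bonded to the methylene carbon C7, C7 to C1, and C1 to C3 by a double bond. On the right-hand side stands its isomer, in which B8 is bonded to C3 and C7 is a terminal methylene carbon doubly bonded to C1. The B8-C3 bond is new on the right-hand side, and the B8-C7 bond is gone. C1-C3 drops to a single bond, and C7-C1 rises to a double bond. The group that changes is the substituent on C3: in the 4-cyanophenyl member a benzene ring joined through a ring carbon, in the cyanomethyl member a cyanomethyl group joined through its methylene carbon. On both sides of each reaction this group sits directly on C3, an atom whose bonds change, and on the right-hand side it shares that carbon with B8. Its cyano group lies away from the reacting atoms: at the para position of the ring in the 4-cyanophenyl member, one methylene carbon from C3 in the cyanomethyl member.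

Lower means further towards the negative; at 1.0 kcal/mol or less apart, two reaction energies are too close to call; for both members the reaction energy is taken between the reactant and the product, each at its lowest located minimum, right-hand side less left-hand side; structures are not part of the comparison: reactants and products are those of B3LYP-D3(BJ)/def2-SVP, and so are the harmonic frequencies; the reaction energies compared come from the single level B3LYP-D3(BJ)/def2-SVP, for the gas phase; free energy is meant at 298.15 K, with each molecule as an ideal gas at 1 atm.

The 4-cyanophenyl member has a reaction energy of 6.4 kcal/mol in electronic energy, the cyanomethyl member one of 1.7 kcal/mol, so that the cyanomethyl member lies 4.7 kcal/mol lower.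

In free energy the reaction energy of the 4-cyanophenyl member is 6.6 kcal/mol and that of the cyanomethyl member 2.8 kcal/mol, so that the cyanomethyl member lies 3.8 kcal/mol lower.

Run the cyanomethyl member's reaction forwards and the 4-cyanophenyl member's backwards, on paper: the energy of that exchange is the cyanomethyl member's reaction energy less the 4-cyanophenyl member's.

As the kind of energy changes, the 4-cyanophenyl member's reaction energy shifts by +0.2 kcal/mol, the cyanomethyl member's by +1.1 kcal/mol; the difference was -4.7 kcal/mol and becomes -3.8 kcal/mol: a change of 0.9 kcal/mol.

The count for this class covers 128 pairs built from 93 reactions: by size, reaction energies shift by 0.7 kcal/mol in the median and differences change by 1.3 kcal/mol; eight in ten differences change by no more than 2.0 kcal/mol; a lower member is named in electronic energy in 103 pairs; in free energy that member stays lower in 96, gives way in none, and the call is too close in 7; this pair was itself counted for the class.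

If a further pair from the class is to be judged, the difference in electronic energy is kept as the estimate in free energy, with 2.0 kcal/mol either way covering eight cases out of ten; the lower member stays the lower in 96 of 103 pairs that can be ranked; for a single reaction energy the median shift, 0.7 kcal/mol, is not above the 1.3 kcal/mol by which a difference changes; the 2.0 kcal/mol reflects how the differences scatter, not how accurate the harmonic treatment is.

For this pair the rule is off by 0.9 kcal/mol, a miss within the 2.0 kcal/mol that covers eight pairs in ten; the cyanomethyl member stays the lower member, in electronic energy and in free energy.

How often such an estimate holds was counted on some computed cases of the class; for further cases it may hold less often.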